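`O=[C:6]1[C@@H:8]2[C:10](c3ccccc3)=[CH:2][C@H:4]([O:1]1)[CH:11]=[C:3]2Cl`

Next to C8, one of the reacting atoms in `O=[C:6]1[C@@H:8]2[C:10](c3ccccc3)=[CH:2][C@H:4]([O:1]1)[CH:11]=[C:3]2Cl>>O=[C:6]=[O:1].Cl[c:3]1[cH:8][c:10](-c2ccccc2)[cH:2][cH:4][cH:11]1`, stand C10 with a phenyl group and C3 with a chlorine. As drawn, from left to right, this step is a retro-Diels-Alder loss of carbon dioxide from the bicyclic adduct of a 2-pyrone and an alkyne. The reactant has two bridgehead carbons, C8 and C4, each with one hydrogen. Three bridges of two atoms link them. The first is the ester bridge of C6 and O1, with a carbonyl oxygen on C6. The second is the double bond C10-C2, and the third is the double bond C3-C11. C2 and C11 each carry one hydrogen.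

The product side holds two molecules. One is carbon dioxide, made up of C6, O1 and the carbonyl oxygen. The other is a benzene ring of the six carbons C3, C8, C10, C2, C4 and C11. It has the chlorine on C3, the phenyl group on C10, and a hydrogen on C8, the ring carbon between those two.

Two bonds break: C8-C6 and C4-O1, the links that tie the ester bridge to the bridgeheads. No bond forms between atoms that stand apart in the reactant. O1-C6, single in the reactant, rises to a double bond in carbon dioxide. C8-C10, C8-C3, C2-C4 and C4-C11, all single in the reactant, gain double-bond character in the benzene ring. C10-C2 and C3-C11 end up as ring bonds of the same benzene ring.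

All energies are electronic energies in the gas phase; the geometries come from B3LYP-D3(BJ)/def2-SVP and stay the same at both levels; reaction energies are differences between the separate, relaxed molecules of the two sides. The reaction energy of this step is -47.0 kcal/mol at M06-2X/def2-TZVP, -44.4 kcal/mol at ωB97M-V/def2-TZVP: a shift of +2.6 kcal/mol. Within the class, over 367 counted steps, the same change of level shifts the reaction energy by +2.7 kcal/mol in the median, by +2.4 kcal/mol to +3.2 kcal/mol in eight of ten; among those counted, this step lies inside that span. For a further step of this class, add 2.7 kcal/mol to the value at M06-2X/def2-TZVP, and the result estimates that step's reaction energy at ωB97M-V/def2-TZVP, allowing 0.5 kcal/mol, that span's farthest reach from its median; such a margin covers the move from one level to the other and says nothing of the error left at the second. On this step: -47.0 kcal/mol plus 2.7 kcal/mol gives -44.3 kcal/mol; at ωB97M-V/def2-TZVP the calculation gives -44.4 kcal/mol, 0.1 kcal/mol away, inside the margin.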